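`CC[S:4]([CH2:7][CH3:5])=[N:2]S(=O)(=O)c1ccccc1`

Student: Which atoms take part in this step, and which bonds does it make and break?

Tutor: Start with the groups on the reacting atoms as drawn: S4 carries two ethyl groups and N2, and N2 carries a phenylsulfonyl group, in `CC[S:4]([CH2:7][CH3:5])=[N:2]S(=O)(=O)c1ccccc1>>[CH2:5]=[CH2:7].CC[S:4][NH:2]S(=O)(=O)c1ccccc1`. The step drawn here, read from left to right, is a syn elimination of a sulfilimine over five centres, the nitrogen taking the beta hydrogen, giving an alkene and a sulfenamide.

The left side holds one molecule, the sulfilimine `CC[S:4]([CH2:7][CH3:5])=[N:2]S(=O)(=O)c1ccccc1`. Its sulfur S4 is drawn with a double bond to N2 and with single bonds to two ethyl carbons, and C7 is one of those carbons. C7 is a methylene carbon with the methyl carbon C5 as its neighbour, and C5 bears three hydrogens, among them H5, the hydrogen that reacts. The right side holds two molecules. One is ethene, `[CH2:5]=[CH2:7]`, made of C5 and C7 with two hydrogens on each. The other is the sulfenamide `CC[S:4][NH:2]S(=O)(=O)c1ccccc1`, in which S4 is drawn with single bonds to an ethyl group and to N2, and N2 bears the former H5 and the phenylsulfonyl group. One bond is new on the product side: H5-N2 forms. H5 passes from C5 to N2. Two bonds are gone: H5-C5 breaks, and C7-S4 breaks. C5-C7, drawn single in the reactant, rises to a double bond. The sulfur-nitrogen bond, drawn double on the left, is drawn single on the right. The five centres are N2, S4, C7, C5 and H5.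

Each reaction energy is taken between the separate, relaxed molecules of the two sides; all energies are electronic energies in the gas phase; one set of geometries, optimised at B3LYP-D3(BJ)/def2-SVP, serves both levels. At B3LYP-D3(BJ)/def2-SVP this step's reaction energy is 1.5 kcal/mol; at B3LYP-D3(BJ)/def2-TZVP it is 6.3 kcal/mol; that is a shift of +4.8 kcal/mol. Within the class, over 95 counted steps, the median shift is +3.6 kcal/mol, with eight of ten between +2.5 kcal/mol and +4.8 kcal/mol; among those counted, this step lies at the upper end of that span. For a further step in this class, the reaction energy at B3LYP-D3(BJ)/def2-TZVP is estimated as the one at B3LYP-D3(BJ)/def2-SVP plus 3.6 kcal/mol; 1.2 kcal/mol is the margin, as far as that span reaches from the median; that margin is on the change of level alone. This step by the rule: 1.5 kcal/mol plus 3.6 kcal/mol comes to 5.1 kcal/mol, where B3LYP-D3(BJ)/def2-TZVP gives 6.3 kcal/mol, a gap of 1.2 kcal/mol, inside the margin; without the median shift the two values lie 4.8 kcal/mol apart.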